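The bonds to be made in `C[C:7]([CH:5]=[CH2:8])=[CH2:9].CS(=O)(=O)/[CH:2]=[CH:6]/C>>CS(=O)(=O)[C@@H:2]1[CH2:9][C:7](C)=[CH:5][CH2:8][C@H:6]1C` are C8-C6 and C9-C2. As drawn, from left to right, this step is a Diels-Alder reaction. The diene, `C[C:7]([CH:5]=[CH2:8])=[CH2:9]`, has its double bonds between C7 and C9 and between C5 and C8, with a single bond between C5 and C7. C7 carries a methyl group, C5 carries one hydrogen, and C8 and C9 are methylene ends. The dienophile, `CS(=O)(=O)/[CH:2]=[CH:6]/C`, has one carbon-carbon double bond, between C2 and C6. C2 carries the methylsulfonyl group and C6 carries a methyl group, and each of these two atoms also bears one hydrogen. The new bond C8-C6 joins a methylene end to the methyl-bearing carbon, and the new bond C9-C2 joins the other methylene end to the sulfonyl-bearing carbon. C7-C9 drops to a single bond, C8-C5 drops to a single bond and C6-C2 drops to a single bond, and C5-C7 rises to a double bond. The product is a six-membered carbon ring with its one double bond in the former diene chain. At the saddle point the reacting atoms form a ring of six atoms, endo with the methylsulfonyl group as reference. Measured from the separated molecules, the two barriers share one level, B3LYP-D3(BJ)/def2-SVP in the gas phase, which also gave geometries and harmonic frequencies; in this class two molecules meet at the saddle point. To the electronic barrier is added the change in zero-point energy, the energy that a molecule's vibrations keep even at absolute zero. The electronic barrier of this step, 8.8 kcal/mol, becomes 10.6 kcal/mol with zero-point energy: the correction amounts to +1.8 kcal/mol. 3,922 of this class's steps give a median correction of +1.7 kcal/mol; their middle four fifths span +1.3 kcal/mol to +2.1 kcal/mol; the step told here lies inside that range. Adding 1.7 kcal/mol to the electronic barrier of each of these steps gave the one with zero-point energy to within 0.4 kcal/mol in at least four cases in five: the margin to keep. Here: 8.8 kcal/mol plus 1.7 kcal/mol makes 10.5 kcal/mol, against 10.6 kcal/mol computed: 0.1 kcal/mol apart, inside the margin. For steps much like this one the more reliable ωB97M-V/def2-TZVP puts the electronic barrier about 9 kcal/mol higher than B3LYP-D3(BJ)/def2-SVP does, which would make it about 18 kcal/mol for this step.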